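I start with the two molecules as drawn, `COC(=O)[C:5](C#N)=[N+:7]=[N-:2]` and `CCO[C:1]#[CH:8]`. C5 carries a cyano group and a methyl ester group. It is also joined to N7, and N7 is joined to the end nitrogen N2. N7 has the formal positive charge, N2 the negative one. In the alkyne, C1 bears the ethoxy group and C8 bears only a hydrogen.

Now the product, `CCO[C:1]1=[CH:8][C@@:5](C#N)(C(=O)OC)[N:7]=[N:2]1`. I read off what has to happen. C5-C8 forms. N2-C1 forms. That closes a ring, and C5 keeps both of its groups while it turns into a stereocentre. C5-N7 drops to a single bond. C8-C1, the triple bond, is drawn as a double bond in the ring.

At the saddle point the reacting atoms form a ring of five atoms: C5, N7, N2, C1, C8. The ester's carbonyl group there is s-trans to the C5-N7 bond. The saddle point and the minima on both sides were optimised at B3LYP-D3(BJ)/def2-SVP. Every other level is a single point on those structures.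

So what do I want to know? How high is the climb from the separated molecules? And how does that number differ between the levels?

I fix the convention before any number: unless something else is named, an energy here is an electronic energy at B3LYP-D3(BJ)/def2-SVP in the gas phase, and a barrier is counted from the separated molecules.

For the geometry's own level, the calculation finds a barrier in electronic energy above the separated molecules at B3LYP-D3(BJ)/def2-SVP in the gas phase that comes to 16.9 kcal/mol. The two sides are connected by a -49.5 kcal/mol reaction energy in electronic energy between the separate, relaxed molecules of the two sides at B3LYP-D3(BJ)/def2-SVP in the gas phase.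

Next I keep the method's name and change the basis set. The single points yield a barrier in electronic energy above the separated molecules at B3LYP-D3(BJ)/6-31G(d)//B3LYP-D3(BJ)/def2-SVP in the gas phase that comes to 15.3 kcal/mol. As for the shift, going from B3LYP-D3(BJ)/def2-SVP to B3LYP-D3(BJ)/6-31G(d)//B3LYP-D3(BJ)/def2-SVP, in electronic energy in the gas phase, lowers the barrier, counted from the separated molecules, by 1.7 kcal/mol. For the whole step I get a -53.9 kcal/mol reaction energy in electronic energy between the separate, relaxed molecules of the two sides at B3LYP-D3(BJ)/6-31G(d)//B3LYP-D3(BJ)/def2-SVP in the gas phase.

One level is left, with another name in both parts. Here the result is a barrier in electronic energy above the separated molecules at M06-2X/def2-TZVP//B3LYP-D3(BJ)/def2-SVP in the gas phase that comes to 25.5 kcal/mol. The step as a whole comes with a -46.7 kcal/mol reaction energy in electronic energy between the separate, relaxed molecules of the two sides at M06-2X/def2-TZVP//B3LYP-D3(BJ)/def2-SVP in the gas phase. Against the geometry's own level, going from B3LYP-D3(BJ)/def2-SVP to M06-2X/def2-TZVP//B3LYP-D3(BJ)/def2-SVP, in electronic energy in the gas phase, raises the barrier, counted from the separated molecules, by 8.5 kcal/mol.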